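How high is the barrier on the way from an aryl ketone to its alcohol at a ruthenium centre? The drawing pairs a fluoromethyl aryl ketone with a ruthenium complex and carries the pair through to the alcohol: `CC(=O)NC[C@H]1CN(c2ccc([C:3](CF)=[O:6])cc2)C(=O)O1.[RuH:1]<-1<-2<-3<-4<-5<-6(<-[cH]7[cH]1[cH]5[cH]2[cH]4[cH]37)[O]CC[NH:4]6C>>CC(=O)NC[C@H]1CN(c2ccc([C@@H:3](CF)[OH:6])cc2)C(=O)O1.[Ru:1]<-1<-2<-3<-4<-56([N:4](CC[O]6)C)<-[cH]6[cH]1[cH]5[cH]4[cH]3[cH]62`. The neural network potential OrbMol v2 produced both energies and geometries. In the organic partner, C3 holds O6, a fluoromethyl group and a benzene ring, and the para position of that ring bears the nitrogen of an oxazolidinone ring with an acetamidomethyl arm. The step is the reduction of a carbonyl group by a ruthenium hydride and the amine bound beside it. An arrow marks a ligand atom that lends electrons to the metal, and arrows from neighbouring carbons stand together for one side-on hold. In the starting complex Ru1 bears benzene and an amino alkoxide. An ethane bridge joins the oxygen of that ligand to N4, which also bears a methyl group and H4, while H1 sits directly on Ru1. In the drawing C3-H1 and O6-H4 form while Ru1-H1 and N4-H4 break. In the end drawing, C3 is a defined stereocentre holding the fluoromethyl group, the aryl ring and O6, and N4 keeps its methyl group, its ethane bridge and Ru1. The two drawn molecules make up a single complex at the start and at the end. This is a single step of the cycle, from a complex taken as formed.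

The drawing leaves several questions open. How far has each hydrogen travelled at the saddle point, and which of them leads? Which face of the ketone meets the metal? Does any intermediate interrupt the path?

At the transition state C3-H1 reads 1.21 Å, and at the saddle point Ru1-H1 measures 1.99 Å. At the transition state O6-H4 reads 1.44 Å, and N4-H4 is 1.11 Å at the transition state. O6-C3 reads 1.32 Å at the transition state, and at the saddle point Ru1-N4 is 2.12 Å. At the saddle point the angle Ru1-H1-C3 comes to 147°, and at the saddle point the angle N4-H4-O6 comes to 170°. At this saddle point the hydride has already crossed and the proton is the atom that moves. The aromatic ring on C3 faces the ring ligand of Ru1, and the opposite arrangement was not computed. The path runs through to the alcohol, and it is less sure that no ion pair, with the hydride alone moved, lies on the way behind a saddle point of its own. No bond lengths are given for the start and the end, as too few were checked. OrbMol v2 imitates ωB97M-V/def2-TZVPD.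

What does the passage cost in energy? The scale is gas-phase electronic energy, from the starting minimum; a small network taught on related steps at ωB97M-V/def2-TZVPD corrected each electronic energy. From the start, the step requires a climb of 9.4 kcal/mol to the saddle point. The start is one located arrangement of the partners, in one conformer, which need not be the lowest. The step ends 2.9 kcal/mol below its start, leaving a return barrier of 12.3 kcal/mol. Zero-point energy is missing from the electronic energies, while a hydrogen moves in this step.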